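The four-membered ring of `O=[C:8]1[CH:9]=[C:6](Cl)[C@@H:5]1F` holds a carbonyl carbon, C8, which is bonded to C5 and to C9. C5 is a ring carbon bearing one fluorine and one hydrogen, and it is the stereocentre of the drawn molecule. Its other ring neighbour, C6, bears chlorine and is joined by a double bond to C9, which bears one hydrogen. The fluorine therefore stands on an atom of the bond that breaks, and the chlorine stands on the atom next to it.

The Z-alkene path is drawn as `O=[C:8]1[CH:9]=[C:6](Cl)[C@@H:5]1F>>O=[C:8]=[CH:9]/[C:6](Cl)=[CH:5]/F`, and the E-alkene path as `O=[C:8]1[CH:9]=[C:6](Cl)[C@@H:5]1F>>O=[C:8]=[CH:9]/[C:6](Cl)=[CH:5]\F`. Both paths change the same bonds. C8-C5 breaks and the ring opens. C8-C9 rises to a double bond, C6-C5 rises to a double bond, and C9-C6 drops to a single bond. The two paths part at the geometry of the alkene alone: one ends in `O=C=C/C(Cl)=C/F` and the other in `O=C=C/C(Cl)=C\F`.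

From these structures the forecaster reasoned that this would be a thermal electrocyclic ring opening with two senses of conrotation. The forecaster judged that the comparison would turn on the swing of the fluorine on C5. Fluorine rotating inward should press its filled orbitals against the developing pi system at the inner termini. The ketene fragment growing on C8 and C9 should amplify that repulsion. Outward rotation should keep the lone pairs away from that region, and the forecaster mistakenly held that it should let the electrons of the breaking bond mix with the low-lying fluorine-carbon antibonding orbital; the accepted stabilising donation runs from a fluorine lone pair into the antibonding orbital of the breaking bond. On the forecaster's premise, mixing with the fluorine-carbon orbital would lower the transition state. The forecaster inferred that the Z-alkene path would be the outward rotation and the E-alkene path the inward one. The forecaster expected that the Z-alkene path would have the lower barrier, and it guessed a figure for the gap between the two.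

The level is ωB97M-V/def2-TZVP//B3LYP-D3(BJ)/def2-SVP in the gas phase and the energies are given in electronic energy, unless something else is named; a barrier is counted from the reactant at its lowest located minimum. Turning to the order of the two barriers, the blind forecast that the Z-alkene path would have the lower barrier holds: the barrier in electronic energy above the reactant at its lowest located minimum at ωB97M-V/def2-TZVP//B3LYP-D3(BJ)/def2-SVP in the gas phase on the E-alkene path, 35.2 kcal/mol, is higher than that on the Z-alkene path, 25.0 kcal/mol. The blind forecast of 8.0 kcal/mol for the gap by which the Z-alkene path would lie below the other, both barriers taken in electronic energy above the reactant at its lowest located minimum at ωB97M-V/def2-TZVP//B3LYP-D3(BJ)/def2-SVP in the gas phase, came out 2.2 kcal/mol too small. In the calculation, the barrier in electronic energy above the reactant at its lowest located minimum at ωB97M-V/def2-TZVP//B3LYP-D3(BJ)/def2-SVP in the gas phase of the E-alkene path lies 10.2 kcal/mol above that of the Z-alkene path. The Z-alkene path is favoured over the E-alkene path, of the paths computed.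

What do the two saddle points look like? Bond orders are Wiberg bond orders in the IAO basis and charges are IAO charges, at B3LYP-D3(BJ)/def2-SVP. Along the reaction coordinate, the transition state is central in both paths. At these structures, the two paths are about the same in the share of its change in bond order that C8-C5 has made and the charge on C5, all at the transition state. One difference stands at the carbonyl carbon: the charge on C8 at the Z-alkene transition state, 0.38 e, is more negative than that at the E-alkene transition state, 0.41 e.

At the end of each path, the reaction energy in electronic energy between the separate, relaxed molecules of the two sides at ωB97M-V/def2-TZVP//B3LYP-D3(BJ)/def2-SVP in the gas phase on the E-alkene path, -1.6 kcal/mol, is lower than that on the Z-alkene path, -0.1 kcal/mol. The functional used for the geometries supplies a second pair of barriers: the barrier in electronic energy above the reactant at its lowest located minimum at B3LYP-D3(BJ)/def2-SVP in the gas phase on the Z-alkene path, 21.0 kcal/mol, is lower than that on the E-alkene path, 31.0 kcal/mol.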